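Which bonds change in the step `N#C[C:5]#[N+:2][N-:1][C:3]1=[C:10]([CH3:7])CCCC1>>N#C/[CH:5]=[N:2]/[N:1]=[C:3]1/CCCC[C:10]1=[CH2:7]`, and what does the calculation give for its two sides?

H7-C5 has to be made and H7-C7 has to be broken. As drawn, from left to right, this step is a [1,6] shift of hydrogen from a methyl group, cis to the dipole on the far carbon of the vinyl group, to the nitrile carbon of an N-vinyl nitrile imine, giving an azine. This shift is one of two rival steps of this nitrile imine, and this calculation does not show it to beat the other, ring closure to a 4H-pyrazole.

On the left stands one molecule, `[CH3:7][C:10]1=[C:3]([N-:1][N+:2]#[C:5]C#N)CCCC1`, built on a six-membered carbocycle. The double bond of that ring is C10-C3. C10 bears the methyl group, whose carbon is C7 and whose three hydrogens include H7. C3 bears N1, the atom with the formal negative charge, and its neighbour N2 has the formal positive charge. C5, triply bound to N2, bears the cyano group and has no hydrogen as drawn. On the right stands one molecule again, `[CH2:7]=[C:10]1CCCC/[C:3]1=[N:1]/[N:2]=[CH:5]/C#N`, an azine with no formal charge on any atom. C5 now has the former H7 beside the cyano group, and its bond to N2 is drawn double. C7 is left with two hydrogens, as a methylene end. C7-C10 rises to a double bond outside the ring. C10-C3 drops to a single bond. C3-N1 rises to a double bond.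

For both reaction energies the reactant side's energy is taken off the product side's: a difference between the reactant and the product, each at its lowest located minimum; a single level serves throughout, B3LYP-D3(BJ)/def2-SVP in the gas phase, for geometries and harmonic frequencies too; throughout this class one molecule becomes another. This step's reaction energy is -15.6 kcal/mol in electronic energy and -15.3 kcal/mol with zero-point energy: a correction of +0.3 kcal/mol. With the count of molecules unchanged no vibration is won from free motion or lost to it; each vibration holds zero-point energy even at absolute zero, and the correction comes from how stiff the vibrations are on either side. Taking every class together, over 17,607 computed steps in which one molecule becomes another, none larger than 26 non-hydrogen atoms, the corrections have their median at 0.0 kcal/mol; -0.9 kcal/mol to +1.9 kcal/mol holds four in five; where no class is known, the rule by the count of molecules adds nothing to the electronic reaction energy; keep a margin of 1.9 kcal/mol. Counting this class alone, 99 steps give a median correction of +0.7 kcal/mol, four in five between +0.3 kcal/mol and +1.0 kcal/mol; the step told here stands at the lower end of that range. The class's own rule puts the reaction energy with zero-point energy of a further step of the class at its electronic reaction energy plus 0.7 kcal/mol, margin 0.4 kcal/mol, that range's farthest reach from its median, which covers at least four in five of the counted steps; neither margin says how accurate a reaction energy is at this level: each measures the spread of the correction; this class's margin exceeds half of its median correction (0.4 kcal/mol against 0.7 kcal/mol): four in five counted steps are corrected the same way, by anything from +0.3 kcal/mol to +1.0 kcal/mol, so the class's rule gives the sign rather than the amount. Worked on this step, the rule by the count of molecules keeps -15.6 kcal/mol; the calculation has -15.3 kcal/mol; the two lie 0.3 kcal/mol apart, inside the count's margin of 1.9 kcal/mol. The class's rule, worked likewise: -15.6 kcal/mol plus 0.7 kcal/mol gives -14.9 kcal/mol, and that lies 0.4 kcal/mol from the computed -15.3 kcal/mol, inside the class's margin of 0.4 kcal/mol; here the rule by the count of molecules comes nearer. On the same geometries the more reliable ωB97M-V/def2-TZVP gives this step an electronic reaction energy of -26.0 kcal/mol.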